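Let's put the step on the board: `C[N:3]([Cl:5])[B-:4]1([CH2:2]c2ccccc2)OCCO1>>C[N:3]([B:4]1OCCO1)[CH2:2]c1ccccc1.[Cl-:5]`. We start with what is drawn on the left. B4 carries the formal negative charge and has four neighbours: the methylene carbon C2 of the benzyl group, the nitrogen N3 and two oxygens. Those two oxygens, joined by a two-carbon bridge, close a five-membered ring. N3 carries a methyl group and the chlorine Cl5. On the right, C2 stands on N3, B4 keeps its ring and its link to N3, and chloride stands alone. Reading across, C2-N3 forms, while C2-B4 breaks and N3-Cl5 breaks.

As drawn, from left to right, this step is a shift of carbon from boron to nitrogen with loss of chloride.

Two questions go up beside the drawing. How high is the saddle point of this step? And when we say "the barrier", which number do we mean, given that one saddle point can be quoted in several kinds of energy?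

We need a convention before we write anything down: unless something else is named, an energy here is an electronic energy at ωB97M-V/def2-TZVP on geometries from B3LYP-D3(BJ)/ma-def2-SVP (with p functions on hydrogen) in a conductor-like polarizable continuum model of tetrahydrofuran and a barrier is counted from the reactant at its lowest located minimum; the geometries were optimised in that medium too.

We begin with the bare electronic energy, and the step has a 19.7 kcal/mol barrier in electronic energy above the reactant at its lowest located minimum at ωB97M-V/def2-TZVP//B3LYP-D3(BJ)/ma-def2-SVP (with p functions on hydrogen) in a conductor-like polarizable continuum model of tetrahydrofuran. Now we go along the ladder one rung at a time. With zero-point energy, the same saddle point carries an 18.9 kcal/mol barrier in electronic energy with zero-point energy above the reactant at its lowest located minimum at ωB97M-V/def2-TZVP//B3LYP-D3(BJ)/ma-def2-SVP (with p functions on hydrogen) in a conductor-like polarizable continuum model of tetrahydrofuran. The next rung is enthalpy, where we write a 19.0 kcal/mol barrier in enthalpy above the reactant at its lowest located minimum at ωB97M-V/def2-TZVP//B3LYP-D3(BJ)/ma-def2-SVP (with p functions on hydrogen) in a conductor-like polarizable continuum model of tetrahydrofuran. Free energy is the rung after that, and the calculation places an 18.9 kcal/mol barrier in free energy (harmonic, 1 atm) above the reactant at its lowest located minimum at ωB97M-V/def2-TZVP//B3LYP-D3(BJ)/ma-def2-SVP (with p functions on hydrogen) in a conductor-like polarizable continuum model of tetrahydrofuran on the board.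

What about the soft vibrations? The treatment of low modes after Grimme gives each vibration an entropy between that of a harmonic oscillator and that of a free rotor, closer to the rotor the softer the vibration, and it leaves zero-point energy and enthalpy harmonic. With that treatment we write an 18.7 kcal/mol barrier in free energy (low modes after Grimme, 1 atm) above the reactant at its lowest located minimum at ωB97M-V/def2-TZVP//B3LYP-D3(BJ)/ma-def2-SVP (with p functions on hydrogen) in a conductor-like polarizable continuum model of tetrahydrofuran.

The standard state is the last thing on our ladder. For the harmonic treatment, we now have an 18.9 kcal/mol barrier in free energy (harmonic, 1 M) above the reactant at its lowest located minimum at ωB97M-V/def2-TZVP//B3LYP-D3(BJ)/ma-def2-SVP (with p functions on hydrogen) in a conductor-like polarizable continuum model of tetrahydrofuran. For the low modes after Grimme, the entry is an 18.7 kcal/mol barrier in free energy (low modes after Grimme, 1 M) above the reactant at its lowest located minimum at ωB97M-V/def2-TZVP//B3LYP-D3(BJ)/ma-def2-SVP (with p functions on hydrogen) in a conductor-like polarizable continuum model of tetrahydrofuran.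

Where does the step lead? It leads to `CN(Cc1ccccc1)B1OCCO1` and chloride, with boron now bonded to three neighbours.

The step has a reaction energy of -72.9 kcal/mol in electronic energy between the minima at the two ends of the path at B3LYP-D3(BJ)/ma-def2-SVP (with p functions on hydrogen) in a conductor-like polarizable continuum model of tetrahydrofuran.

It also has a reaction energy of -64.4 kcal/mol in electronic energy between the minima at the two ends of the path at ωB97M-V/def2-TZVP//B3LYP-D3(BJ)/ma-def2-SVP (with p functions on hydrogen) in a conductor-like polarizable continuum model of tetrahydrofuran.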